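`C[C:1]1(C)[CH:4]=[CH:6][CH:9]=[C:5](c2cccnc2)[S:2]1>>C[C:1](C)=[CH:4]/[CH:6]=[CH:9]\[C:5](c1cccnc1)=[S:2]`

`CCO[C:5]1=[CH:9][CH:6]=[CH:4][C:1](C)(C)[S:2]1>>CCO[C:5](/[CH:9]=[CH:6]\[CH:4]=[C:1](C)C)=[S:2]`

Read from left to right, both reactions drawn here are of one class: each is a six-electron ring opening of a 2H-thiopyran, in which the bond from sulfur to the saturated ring carbon breaks, to an open-chain thiocarbonyl compound with a cis middle double bond.

One group on C5 separates the two structures: the 3-pyridyl member carries a 3-pyridyl group there, bonded through a ring carbon, and the ethoxy member carries an ethoxy group, bonded through its oxygen. Each reactant is a six-membered ring of one sulfur atom and five carbon atoms, with two carbon-carbon double bonds. In both members the ring runs from S2 through C1, C4, C6, C9 and C5 back to S2. C1 is the saturated ring carbon and bears two methyl groups. In both reactions S2-C1 breaks, and no new bond forms. S2-C5 rises to a double bond. C1-C4 and C6-C9 each rise to a double bond. C4-C6 and C9-C5 each drop to a single bond. The varied group stands on C5, an atom directly bonded to S2, which is one end of the breaking bond. Each product is an open chain with S2 as a terminal thiocarbonyl sulfur on C5 and with C1 as a dimethyl-substituted alkene end. In the 3-pyridyl member's product C5 is a thioketone carbon. In the ethoxy member's product C5 bears the ethoxy oxygen beside S2.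

For either member a barrier is the height above the reactant at its lowest located minimum; two barriers that lie 1.0 kcal/mol or less apart count as too close to call; the barriers are given in electronic energy, in the gas phase; no structure is optimised anew for either level: the geometries are those of B3LYP-D3(BJ)/def2-SVP.

The barriers at M06-2X/def2-TZVP are 31.0 kcal/mol for the 3-pyridyl member and 24.4 kcal/mol for the ethoxy member, a gap of 6.6 kcal/mol with the ethoxy member as the lower.

For the 3-pyridyl member the barrier at ωB97M-V/def2-TZVP is 32.1 kcal/mol, for the ethoxy member it is 25.4 kcal/mol; the ethoxy member's is the lower by 6.7 kcal/mol.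

With the change of level the 3-pyridyl member's barrier moves by +1.1 kcal/mol and the ethoxy member's by +1.0 kcal/mol; taken as the ethoxy member's barrier less the 3-pyridyl member's, the gap is -6.6 kcal/mol at M06-2X/def2-TZVP and -6.7 kcal/mol at ωB97M-V/def2-TZVP, a move of 0.1 kcal/mol.

With 263 pairs of 242 reactions of this class counted, by size, the median move is 1.2 kcal/mol for a barrier and 0.2 kcal/mol for a gap, and eight gaps of ten move by 0.4 kcal/mol or less; the order that is called at M06-2X/def2-TZVP, in 154 pairs, stands at ωB97M-V/def2-TZVP in 148, is turned round in none and is too close to call in 6; the count takes in this pair too.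

Turning to a further pair of the class, the gap at M06-2X/def2-TZVP stands for the gap at ωB97M-V/def2-TZVP, give or take 0.4 kcal/mol in eight cases of ten; the barriers themselves move at least twice as far: 1.2 kcal/mol in the median against 0.2 kcal/mol; the 0.4 kcal/mol comes from the spread of the gaps' moves and says nothing of the error of either level.

For this pair the gap's move is 0.1 kcal/mol: within the 0.4 kcal/mol that covers eight cases of ten; and the order stands: the lower barrier is the ethoxy member's at M06-2X/def2-TZVP and at ωB97M-V/def2-TZVP.

How often such an estimate holds was counted on some computed cases of the class; for further cases it may hold less often.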